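`C[C:8](C)=[N+:7](c1cc(F)cc(F)c1)[BH3-:4]`

The bonds to be made and broken, H4-C8 and B4-H4, stand in this reaction: `C[C:8](C)=[N+:7](c1cc(F)cc(F)c1)[BH3-:4]>>C[CH:8](C)[N:7](c1cc(F)cc(F)c1)[BH2:4]`. The step drawn here, read from left to right, is a hydride shift from boron to carbon in the Lewis adduct of a borane and an imine. The step starts from the Lewis adduct of the borane and the imine, and the B-N bond stays; the saddle point and the path are computed here for that adduct alone, in the gas phase. The reactant is `[BH3-:4][N+:7](=[C:8](C)C)c1cc(F)cc(F)c1`. Its boron, B4, carries three hydrogens, H4 among them, and a single bond to N7, and it bears a formal negative charge. N7 bears the formal positive charge. Beside B4 it holds a benzene ring with two fluorine atoms, each meta to the ring carbon on N7, and a double bond to C8. C8 is the imine carbon: it carries two methyl groups and has no hydrogen of its own. The product, `[BH2:4][N:7](c1cc(F)cc(F)c1)[CH:8](C)C`, is drawn neutral. What is new in it is the hydrogen on C8, which makes C8 and its two methyl groups an isopropyl group on N7. C8-N7 drops to a single bond, and B4 now bears two hydrogens. Harmonic frequencies, geometries and energies all come from B3LYP-D3(BJ)/def2-SVP, gas phase; both barriers are heights above the reactant at its lowest located minimum; throughout this class one molecule passes through the saddle point. The energy that vibrations keep at absolute zero, the zero-point energy, differs between starting point and saddle point: that difference is added to the electronic barrier. This step's barrier is 24.7 kcal/mol in electronic energy and 23.9 kcal/mol with zero-point energy: a correction of -0.8 kcal/mol. -1.4 kcal/mol is the median correction over 108 of the class's steps, and -1.7 kcal/mol to -0.9 kcal/mol holds four in five of them; the step told here lies over that range. To estimate a further step of this class, take 1.4 kcal/mol off its electronic barrier and expect to be within 0.5 kcal/mol, as for at least four in five counted steps. What the median correction gives here, 23.3 kcal/mol, misses the computed 23.9 kcal/mol by 0.6 kcal/mol: outside the margin.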